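`N#Cc1cccc(/[CH:8]=[CH:1]\[CH2:3][O:9][C:5]#[N:2])c1>>N#Cc1cccc([C@H:8]([N:2]=[C:5]=[O:9])[CH:1]=[CH2:3])c1`

`C1CCC(/[CH:8]=[CH:1]\[CH2:3][O:9][C:5]#[N:2])C1>>C1CCC([C@@H:8]([N:2]=[C:5]=[O:9])[CH:1]=[CH2:3])C1`

One class holds both reactions shown: taken from left to right as drawn, either one is a [3,3]-sigmatropic rearrangement of an allylic cyanate or thiocyanate to an isocyanate or isothiocyanate.

The single change between the two reactions is the group on C8: a 3-cyanophenyl group in the 3-cyanophenyl member, a cyclopentyl group in the cyclopentyl member. The left-hand side of each reaction is an open-chain cyanate: C8 is doubly bonded to C1, C1 is joined to the methylene carbon C3, C3 is joined to O9, O9 to C5, and C5 is triply bonded to the terminal nitrogen N2. The right-hand side of each is an isocyanate, with N2 attached to C8 and a terminal vinyl group on C8. The new bond is N2-C8, and O9-C3 is lost. C1-C8 drops to a single bond and C3-C1 rises to a double bond. C5-O9 rises to a double bond, and N2-C5 drops from a triple to a double bond. In both members the changed group stands directly on C8, an atom whose bonds change, on each side of the reaction. In the 3-cyanophenyl member, C8 is joined to a six-membered benzene ring, and the cyano group stands further off, two ring bonds from that point of attachment. In the cyclopentyl member, C8 is joined to one carbon of a saturated five-membered ring.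

Gas phase and electronic energy are common to the four reaction energies; two reaction energies within 1.0 kcal/mol of each other are too close to call; otherwise the more negative one is named as the lower; both reaction energies are defined alike: the difference between the reactant and the product, each at its lowest located minimum, with the left-hand side subtracted; the four numbers rest on the structures optimised at B3LYP-D3(BJ)/def2-SVP.

The reaction energies at B3LYP-D3(BJ)/def2-SVP are -27.8 kcal/mol (the 3-cyanophenyl member) and -30.2 kcal/mol (the cyclopentyl member): a difference of 2.4 kcal/mol, and the cyclopentyl member lies lower.

The 3-cyanophenyl member's reaction energy at B3LYP-D3(BJ)/def2-TZVP amounts to -26.0 kcal/mol, the cyclopentyl member's to -27.9 kcal/mol; the cyclopentyl member's reaction energy is the lower of the two, by 1.9 kcal/mol.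

On paper, the cyclopentyl member's reaction forwards and the 3-cyanophenyl member's backwards add up to an exchange, whose energy is the cyclopentyl member's reaction energy less the 3-cyanophenyl member's.

The step from B3LYP-D3(BJ)/def2-SVP to B3LYP-D3(BJ)/def2-TZVP changes the reaction energy of the 3-cyanophenyl member by +1.8 kcal/mol and that of the cyclopentyl member by +2.3 kcal/mol; that takes the difference from -2.4 kcal/mol to -1.9 kcal/mol: a change of 0.5 kcal/mol.

In this class, where 206 pairs of 148 reactions are counted, signs aside, the median is 2.3 kcal/mol for a reaction energy's shift and 0.4 kcal/mol for a difference's change, and 0.8 kcal/mol bounds the change in eight pairs out of ten; 152 pairs can be ranked at B3LYP-D3(BJ)/def2-SVP, and at B3LYP-D3(BJ)/def2-TZVP the ranking is unchanged in 145, reversed in none and lost, as too close, in 7; this pair was itself counted.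

If the pair is a new one of this class, no correction is applied: the difference at B3LYP-D3(BJ)/def2-SVP is taken over at B3LYP-D3(BJ)/def2-TZVP, and eight times out of ten that misses by 0.8 kcal/mol or less; of the 152 ranked pairs the ranking survives in 145; single reaction energies are shifted at least twice as much, 2.3 kcal/mol against 0.4 kcal/mol in the median; whether either level is right in itself, these counts do not say.

This pair's own difference changes by 0.5 kcal/mol between the two settings, within the rule's 0.8 kcal/mol; and the cyclopentyl member keeps the lower reaction energy from B3LYP-D3(BJ)/def2-SVP to B3LYP-D3(BJ)/def2-TZVP.

How often such an estimate holds was counted on some computed cases of the class; for further cases it may hold less often.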